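Student: People quote "the barrier" of one saddle point as several different numbers, so which one am I looking at here?

Tutor: Start with the bonds in `COC(=O)[C:3]1=[C:5](F)[CH2:2][S:1](=O)(=O)[CH2:8]1>>COC(=O)[C:3]([C:5](F)=[CH2:2])=[CH2:8].O=[S:1]=O`. C2-S1 and C8-S1 break, which frees S1 with its two oxygens. C2-C5 rises to a double bond, C3-C8 rises to a double bond, and C5-C3 drops to a single bond. The ring as drawn has five atoms. The fluorine stands on C5 and the ester group on C3.

As drawn, from left to right, this step is a cheletropic loss of sulfur dioxide from a 3-sulfolene to a diene.

How high is the climb to the saddle point of this step? Does its value stay put when the method changes, or when a solvent is put around the molecule?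

A number needs its terms stated, and these are ours: barriers are counted from the reactant at its lowest located minimum; unless something else is named they are given in electronic energy, in the gas phase, at ωB97M-V/def2-TZVP//B3LYP-D3(BJ)/def2-SVP. For this ring the calculation finds a 34.6 kcal/mol barrier in electronic energy above the reactant at its lowest located minimum at ωB97M-V/def2-TZVP//B3LYP-D3(BJ)/def2-SVP in the gas phase.

Student: And what stands beside that number?

Tutor: The same structures can be handed to other methods, with no atom moved. On the geometries optimised at B3LYP-D3(BJ)/def2-SVP, the saddle point's and those of the minima on both sides, the barrier in electronic energy above the reactant at its lowest located minimum in the gas phase comes to 20.6 kcal/mol at B3LYP-D3(BJ)/def2-SVP, 23.5 kcal/mol at B3LYP/6-31G(d), 30.6 kcal/mol at M06-2X/6-31G(d), 30.7 kcal/mol at ωB97X-D/6-311+G(d,p) and 34.6 kcal/mol at ωB97M-V/def2-TZVP.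

Each of those figures can then be read against the one from the method that produced the geometries. In electronic energy in the gas phase, the change from B3LYP-D3(BJ)/def2-SVP to B3LYP/6-31G(d)//B3LYP-D3(BJ)/def2-SVP raises the barrier, counted from the reactant at its lowest located minimum, by 2.9 kcal/mol. Next, in electronic energy in the gas phase, the change from B3LYP-D3(BJ)/def2-SVP to M06-2X/6-31G(d)//B3LYP-D3(BJ)/def2-SVP raises the barrier, counted from the reactant at its lowest located minimum, by 10.0 kcal/mol. Then, in electronic energy in the gas phase, the change from B3LYP-D3(BJ)/def2-SVP to ωB97X-D/6-311+G(d,p)//B3LYP-D3(BJ)/def2-SVP raises the barrier, counted from the reactant at its lowest located minimum, by 10.0 kcal/mol.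

Student: What about a solvent around the molecule?

Tutor: Two solvents were tried, each through two continuum models. Going from the gas phase to a conductor-like polarizable continuum model of acetonitrile at B3LYP-D3(BJ)/def2-SVP, in electronic energy, raises the barrier, counted from the reactant at its lowest located minimum, by 1.3 kcal/mol. With the second model of that solvent, going from the gas phase to the SMD (solvation model based on density) continuum model of acetonitrile at B3LYP-D3(BJ)/def2-SVP, in electronic energy, raises the barrier, counted from the reactant at its lowest located minimum, by 1.5 kcal/mol. Turning to the other solvent, going from the gas phase to a conductor-like polarizable continuum model of toluene at B3LYP-D3(BJ)/def2-SVP, in electronic energy, moves the barrier, counted from the reactant at its lowest located minimum, by 0.8 kcal/mol, which counts as about the same. And with its second model, going from the gas phase to the SMD (solvation model based on density) continuum model of toluene at B3LYP-D3(BJ)/def2-SVP, in electronic energy, moves the barrier, counted from the reactant at its lowest located minimum, by 0.9 kcal/mol, which counts as about the same.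

Student: And where does the step end?

Tutor: The ring is gone, leaving the diene `C=C(F)C(=C)C(=O)OC` and `O=S=O`. For that change the calculation reports a 2.7 kcal/mol reaction energy in electronic energy between the minima at the two ends of the path at B3LYP-D3(BJ)/def2-SVP in the gas phase. Beside it stands a 14.1 kcal/mol reaction energy in electronic energy between the minima at the two ends of the path at ωB97M-V/def2-TZVP//B3LYP-D3(BJ)/def2-SVP in the gas phase.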